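The reaction as drawn: `C[C:8](C)=[CH2:7].C[C:2](N)=[O:6]>>C[C:2]1(N)[O:6][CH2:7][C:8]1(C)C`. A carbon-carbon bond forms, a carbon-oxygen bond forms, a carbon-carbon double bond becomes a single bond and a carbon-oxygen double bond becomes a single bond: this pattern the step shares with the other members of its class, steps that start from two molecules, all from a public data set, all recomputed alike. In the steps of one class the same bonds change and the same ones share an atom; the members have at most 10 non-hydrogen atoms.

Two bonds have to be made: C2-C8 forms, and O6-C7 forms. Two double bonds have to give way: C8-C7 drops to a single bond, and C2-O6 drops to a single bond. One molecule is isobutene, an alkene. Its C7 is a methylene end with two hydrogens, and its C8 carries two methyl groups. The other molecule is acetamide, a primary amide. Its carbonyl carbon C2 carries a methyl group and an amino group, and its carbonyl oxygen O6 has no other substituent. At the saddle point C2, O6, C7 and C8 make up a ring of four atoms. What is new in the product is an oxetane, a four-membered ring of one oxygen and three carbons. In that ring C2 bears the methyl group and the amino group, C8 bears the two methyl groups, C7 bears two hydrogens, and O6 bears nothing beyond its two ring bonds.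

Counted from the separated molecules: electronic energies, gas phase, geometries from B3LYP-D3(BJ)/def2-SVP throughout. The barrier of this step: 69.3 kcal/mol at B3LYP/def2-SVP; 61.8 kcal/mol at B3LYP-D3(BJ)/def2-SVP; the move, -7.5 kcal/mol. For that change the class's median is -5.7 kcal/mol over 193 steps computed alike; eight of ten lie between -7.1 kcal/mol and -4.8 kcal/mol; this step lies under the lower end of that span. For a next step computed alike expect the barrier at B3LYP-D3(BJ)/def2-SVP within 1.4 kcal/mol of its barrier at B3LYP/def2-SVP plus the class's median: eight of ten or more of the counted steps lay inside. This step's own barriers, 69.3 kcal/mol at B3LYP/def2-SVP and 61.8 kcal/mol at B3LYP-D3(BJ)/def2-SVP, differ by 7.5 kcal/mol; the sum with the median, 63.6 kcal/mol, is 1.8 kcal/mol off, outside the allowance. This step belongs to the 193 steps counted.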